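`C/[CH:3]=[CH:9]\CO.N#Cc1cccc([C:5](=[O:7])[O:1][OH:6])c1>>C[C@@H:3]1[C@H:9](CO)[O:6]1.N#Cc1cccc([C:5]([OH:7])=[O:1])c1`

`C/[CH:3]=[CH:9]\OC(F)(F)F.N#Cc1cccc([C:5](=[O:7])[O:1][OH:6])c1>>C[C@@H:3]1[C@H:9](OC(F)(F)F)[O:6]1.N#Cc1cccc([C:5]([OH:7])=[O:1])c1`

The pair shown is made of two reactions of a single class: from left to right as drawn, an epoxidation of an alkene by a peracid (the Prilezhaev reaction) each time.

The hydroxymethyl member and the trifluoromethoxy member start from the same peracid, and the named atoms are the same in both. On the left-hand side of each stand that peracid, with the chain C5, O1, O6, H6 and the carbonyl oxygen O7 on C5, and an alkene with its double bond between C3 and C9 and a methyl group on C3. On the right-hand side of each stand an epoxide and the carboxylic acid that remains of the peracid. The epoxide is a three-membered ring of two carbons and one oxygen. The right-hand side has three bonds that the left-hand side lacks: C3-O6 and C9-O6, which close the ring through O6, and H6-O7 in the acid. O6-H6 and O6-O1 are gone. C3-C9 drops to a single bond, O1-C5 rises to a double bond, and C5-O7 drops to a single bond.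

One group is changed, the group on C9. The hydroxymethyl member has a hydroxymethyl group there, joined through its methylene carbon, with the hydroxyl oxygen beyond it. The trifluoromethoxy member has a trifluoromethoxy group there, joined through its oxygen, with the trifluoromethyl carbon beyond it. In each member the group stands directly on C9, an atom whose bonds change: an alkene carbon on the left-hand side, a ring carbon of the epoxide on the right-hand side.

A difference of 1.0 kcal/mol or less is too close to call; above that, the lower reaction energy is the more negative or less positive one; the four numbers rest on the structures optimised at B3LYP-D3(BJ)/def2-SVP; the four reaction energies are electronic energies, computed for the gas phase; right-hand side less left-hand side, taken between the separate, relaxed molecules of the two sides: that is either member's reaction energy.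

At B3LYP-D3(BJ)/def2-SVP the reaction energy of the hydroxymethyl member is -54.8 kcal/mol and that of the trifluoromethoxy member -52.6 kcal/mol; the two differ by 2.2 kcal/mol, with the hydroxymethyl member the lower.

The reaction energies at ωB97M-V/def2-TZVP are -56.1 kcal/mol (the hydroxymethyl member) and -54.8 kcal/mol (the trifluoromethoxy member); the difference comes to 1.3 kcal/mol, and the lower value belongs to the hydroxymethyl member.

The difference, the trifluoromethoxy member's reaction energy less the hydroxymethyl member's, is what a formal exchange would cost or give: the trifluoromethoxy member's reaction forwards together with the hydroxymethyl member's backwards.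

Between B3LYP-D3(BJ)/def2-SVP and ωB97M-V/def2-TZVP the shifts in reaction energy are -1.3 kcal/mol for the hydroxymethyl member, -2.2 kcal/mol for the trifluoromethoxy member; the difference was +2.2 kcal/mol and becomes +1.3 kcal/mol: a change of 0.9 kcal/mol.

The count for this class covers 570 pairs built from 412 reactions: this change of level shifts a reaction energy by 1.8 kcal/mol and the difference within a pair by 0.2 kcal/mol, median sizes; in eight pairs out of ten the difference changes by at most 0.5 kcal/mol; of 314 pairs with a lower member at B3LYP-D3(BJ)/def2-SVP, that member is still the lower at ωB97M-V/def2-TZVP in 289, the other one in none, and the call is too close in 25; this pair is part of that count.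

For one more pair from the class, the difference at B3LYP-D3(BJ)/def2-SVP is kept as the estimate at ωB97M-V/def2-TZVP, with 0.5 kcal/mol either way covering eight cases out of ten; the ranking is kept in 289 of 314 ranked pairs; single reaction energies are shifted at least twice as much, 1.8 kcal/mol against 0.2 kcal/mol in the median; the counts compare one setting with the other and give no verdict on either level.

The rule, applied to this pair, misses by 0.9 kcal/mol, outside the 0.5 kcal/mol allowed; the ranking is the same both times: the hydroxymethyl member lies lower at B3LYP-D3(BJ)/def2-SVP and at ωB97M-V/def2-TZVP.

How often such an estimate holds was counted on some computed cases of the class; for further cases it may hold less often.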